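Start with what is drawn. The diene `[CH2:7]=[CH:4][CH:9]=[CH2:2]` is a bare four-carbon chain: C7 and C2 are its methylene ends, C4 and C9 its inner carbons, and nothing but hydrogen sits on any of them. The partner `O=[N+]([O-])[CH:1]=[CH2:6]` has a carbon-carbon double bond between C1 and C6. C1 carries the nitro group, with its formally positive nitrogen and one formally negative oxygen. C6 is a plain methylene end.

Put the two molecules together and the bookkeeping is quickly done. C7-C6 forms and C2-C1 forms, so a six-membered carbon ring closes. C7-C4, C9-C2 and C6-C1 each drop to a single bond, and C4-C9 rises to a double bond. The whole change reads `[CH2:7]=[CH:4][CH:9]=[CH2:2].O=[N+]([O-])[CH:1]=[CH2:6]>>O=[N+]([O-])[C@H:1]1[CH2:2][CH:9]=[CH:4][CH2:7][CH2:6]1`.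

The fork lies in how the two molecules approach each other, not in the product's one stereocentre, C1, the carbon that keeps the nitro group. As drawn, the endo path gives `O=[N+]([O-])[C@H:1]1[CH2:2][CH:9]=[CH:4][CH2:7][CH2:6]1`, and the exo path gives `O=[N+]([O-])[C@@H:1]1[CH2:2][CH:9]=[CH:4][CH2:7][CH2:6]1`. These are mirror images, and the hand drawn is arbitrary, since each path gives both. The six changing bonds are the same on the two paths, and at each transition state the reacting atoms form a ring of six atoms. The paths are told apart by their names, endo and exo, and by whether the nitro group points towards the diene or away from it at the transition state.

What would one expect from the structures alone? The forecaster reasoned that the nitro group would come close to the inner carbons C4 and C9 on the endo path. It reasoned that an attraction between that group and the middle of the diene should then help this path. The forecaster thought that the exo path would gain hardly anything in return, since the diene carries no substituents. The forecaster expected that the endo path would have the lower barrier, by a small but real gap.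

A word on the energies that now come in: unless something else is named, an energy here is an electronic energy at ωB97M-V/def2-TZVP on geometries from B3LYP-D3(BJ)/def2-SVP in the gas phase, and a barrier is counted from the separated molecules. On which barrier comes out below the other, the blind forecast that the endo path would have the lower barrier does not hold: the barrier in electronic energy above the separated molecules at ωB97M-V/def2-TZVP//B3LYP-D3(BJ)/def2-SVP in the gas phase on the exo path, 15.6 kcal/mol, and that on the endo path, 15.1 kcal/mol, are about the same.

Set side by side from the common zero, the barrier in electronic energy above the separated molecules at ωB97M-V/def2-TZVP//B3LYP-D3(BJ)/def2-SVP in the gas phase of the endo path and that of the exo path lie 0.5 kcal/mol apart, which counts as about the same. As a verdict on the fork, the endo path and the exo path lie too close to name a winner.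

The next question is how the two saddle points are built. For that, by bond order is meant the Wiberg bond order in the IAO basis, at B3LYP-D3(BJ)/def2-SVP. In terms of position along the way, the transition state is early in both paths. Of the two new bonds, C7-C6 is further along than C2-C1 at the endo transition state, and likewise C7-C6 is further along than C2-C1 at the exo transition state. C6 is the methylene end of the nitroalkene, and C1 is the carbon that bears the nitro group. Going through the measures of bond making one by one, the two paths are about the same in the mean share of their change in bond order that the two forming bonds have made, the share of its change in bond order that C7-C6 has made, the share of its change in bond order that C2-C1 has made and the synchronicity, all at the transition state.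

What does the ring closure give back? For the two products, the reaction energy in electronic energy between the separate, relaxed molecules of the two sides at ωB97M-V/def2-TZVP//B3LYP-D3(BJ)/def2-SVP in the gas phase on the exo path, -50.6 kcal/mol, and that on the endo path, -50.6 kcal/mol, are about the same.

One further check is the level at which the geometries themselves were optimised. There, the barrier in electronic energy above the separated molecules at B3LYP-D3(BJ)/def2-SVP in the gas phase on the exo path, 8.6 kcal/mol, and that on the endo path, 8.2 kcal/mol, are about the same.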